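The bonds to be made and broken stand in the reaction `C/[N+:7]([CH2-:8])=[CH:3]\C#N.CC(=O)O[CH:2]=[CH2:4]>>CC(=O)O[C@@H:2]1[C@@H:3](C#N)[N:7](C)[CH2:8][CH2:4]1`: C3-C2 forms and C8-C4 forms, while C2-C4 drops to a single bond, and no pair of atoms joined on the left is parted on the right. As drawn, from left to right, this step is a 1,3-dipolar cycloaddition of an azomethine ylide to an alkene. The ylide, `[CH2-:8]/[N+:7](C)=[CH:3]/C#N`, is an open chain of three reacting atoms, C3, N7 and C8. N7 carries the formal positive charge and is double-bonded to C3. C8 carries the formal negative charge; it is a methylene carbon with two hydrogens, singly bonded to N7. N7 also bears a methyl group. C3 bears one hydrogen and a cyano group, attached through the cyano carbon, whereas the other terminus of the ylide carries hydrogens alone. The alkene, `[CH2:4]=[CH:2]OC(C)=O`, is vinyl acetate, and its double bond joins C2 and C4. C2 bears one hydrogen and the single-bonded oxygen of the acetate ester, which places an acetoxy group directly on a reacting atom. C4 is a terminal methylene carbon with two hydrogens. The pairing as drawn joins the two substituted carbons to each other: C3, with its cyano group, bonds to C2, with its acetoxy group. The two methylene carbons, C8 and C4, bond to each other. The product, `CC(=O)O[C@H:2]1[CH2:4][CH2:8][N:7](C)[C@@H:3]1C#N`, is a pyrrolidine: a five-membered ring that runs from C2 through C3, N7, C8 and C4 back to C2, with nitrogen as its sole heteroatom. N7 in the product is a neutral amine nitrogen with three single bonds, to C3, to C8 and to the methyl group, and neither formal charge remains. C8-N7 is drawn as a single bond on both sides of the arrow. The cyano group on C3 and the acetoxy group on C2 stand on neighbouring ring carbons, and C3 and C2, each with one hydrogen, are the two stereocentres drawn in the product. C8 and C4 are ring methylene carbons, each with its two hydrogens. The transition state of this step has the exo shape. A bond's progress is the share made of its change in Wiberg bond order from end to end of the path; the energies, electronic, in the gas phase, at B3LYP-D3(BJ)/def2-SVP, count from the complex of the two partners. The barrier comes to 4.1 kcal/mol, the reaction energy to -46.5 kcal/mol. At the saddle point C3-C2 measures 2.50 Å (bond order 0.23) and C8-C4 measures 2.30 Å (bond order 0.31). On the mean the two forming bonds have come 25% of their way at the saddle point; the 258 steps of its class computed alike show a median of 27%, eight of ten between 20% and 30%: this step lies inside that span. These steps split at their median reaction energy, -43.0 kcal/mol: the more downhill half has its saddle points at a median of 26%, the other half at 27%: within a point of each other: in this class the two halves do not part; this step is of the more downhill half. Three classes computed alike, in the order of their median reaction energies, each with that median and with the median of how far the bonds have come at its saddle points: this step's own class, 258 steps: -43.0 kcal/mol, 27%; 120 steps of the kind a propargyl Claisen-type [3,3]-sigmatropic rearrangement to an allene: -24.9 kcal/mol, 38%; 333 steps of the kind a cheletropic loss of carbon monoxide from a cyclic ketone to a diene: +28.4 kcal/mol, 58%. On a next step of this step's class allow for 7 points to either side of the class's median: eight of ten or more of its steps lie within that. For steps of this kind the more reliable ωB97M-V/def2-TZVP puts the reaction energy about 9 kcal/mol lower than B3LYP-D3(BJ)/def2-SVP does, which would make it about -56 kcal/mol for this step. At ωB97M-V/def2-TZVP the median reaction energy for this step's class would be about -52 kcal/mol in place of -43.0 kcal/mol.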